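Question: how does `CN(N)C(O)O` hand two hydrogen atoms to `C=CC`, where on the path does the transition state lie, and do the two new bonds to carbon change together or one after the other?

Begin at the reactant end, with both molecules intact. The labelled reaction is `C[CH:4]=[CH2:5].CN(N)[CH:9](O)[OH:1]>>CN(N)[C:9](O)=[O:1].C[CH2:4][CH3:5]`. In `CN(N)[CH:9](O)[OH:1]` the carbon C9 carries the hydrogen H9, two hydroxyl groups and the nitrogen of the hydrazine part. One of the hydroxyl oxygens is O1, and it carries H1. In `C[CH:4]=[CH2:5]` the carbons C4 and C5 are joined by a double bond; C4 bears the methyl group and C5 is the methylene end.

The products tell which bonds must change. Propane has picked up the former H9 on C4 and the former H1 on C5, so C4-H9 forms and C5-H1 forms. The other product has given both hydrogens away, so H9-C9 breaks and H1-O1 breaks. What is left behind adjusts as drawn: C9-O1 rises to a double bond, and C4-C5 drops to a single bond. The atoms C9, H9, C4, C5, H1 and O1 can be traced round in a closed loop, and the reacting atoms form a ring of six atoms at the transition state.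

Three things are open. Where do the two hydrogens stand at each end of the path? Where does the transition state come? Do the two new bonds to carbon change together?

Two conventions are needed for the answer: the bond orders are of Wiberg's kind, in the IAO basis, and energies are given in electronic energy at B3LYP-D3(BJ)/def2-SVP in the gas phase, unless something else is named, and a barrier is counted from the complex of the two partners.

Look at the start of the stretch, and there at the distances of H9 from C4 and of H1 from C5, set against the two bonds that still hold these hydrogens. In the calculation, 1% into the stretch of the path in which the bonds change, the electronic energy at B3LYP-D3(BJ)/def2-SVP in the gas phase stands at 11.1 kcal/mol above the complex of the two partners; C4-H9 is 1.92 Å long (bond order 0.05), C5-H1 is 1.91 Å long (0.06), H9-C9 is 1.10 Å long (0.88), H1-O1 is 0.97 Å long (0.80).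

Next comes the top of the path. As for its place, the transition state comes at 55% of the stretch of the path in which the bonds change. The optimised saddle point has a barrier of 32.9 kcal/mol in electronic energy above the complex of the two partners at B3LYP-D3(BJ)/def2-SVP in the gas phase. A single-point energy on the same geometry yields a barrier of 40.8 kcal/mol in electronic energy above the complex of the two partners at ωB97M-V/def2-TZVP//B3LYP-D3(BJ)/def2-SVP in the gas phase.

On the sequence of the two transfers, the computed bond orders show that along the path C5-H1 and C4-H9 change together.

What remains is the product end, where the same four distances are to be read again, now with an eye on which partner holds each hydrogen. There, 97% into the stretch of the path in which the bonds change, the electronic energy at B3LYP-D3(BJ)/def2-SVP in the gas phase stands at 4.9 kcal/mol below the complex of the two partners; C4-H9 is 1.10 Å long (bond order 0.90), C5-H1 is 1.09 Å long (0.90), H9-C9 is 1.85 Å long (0.05), H1-O1 is 1.73 Å long (0.05).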